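`Br[c:3]1o[cH:5][cH:4][cH:2]1.C1COC([CH:1]=[O:8])O1`

C3-C1 and C5-O8 are the two bonds that have to be made in `Br[c:3]1o[cH:5][cH:4][cH:2]1.C1COC([CH:1]=[O:8])O1>>Br[C@@:3]12O[C@@H:5]([CH:4]=[CH:2]1)[O:8][C@H:1]2C1OCCO1`. No bond is lost as drawn; the other changes are changes of order. C1-O8 drops to a single bond, C3-C2 and C4-C5 each drop to a single bond, and C2-C4 rises to a double bond. C3 carries the bromine, and C1 carries the five-membered ring with its two oxygen atoms. The ring oxygen between C3 and C5 stays bonded to both.

The step drawn here, read from left to right, is a hetero-Diels-Alder reaction of a diene with a heterodienophile.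

Where does the saddle point of this step come from? The saddle point and the minima on both sides were optimised at B3LYP-D3(BJ)/def2-SVP, and every other level here is a single point on those geometries. At the saddle point the reacting atoms form a ring of six atoms, in the endo shape. The level is B3LYP-D3(BJ)/def2-SVP in the gas phase, the energies are given in electronic energy and a barrier is counted from the separated molecules, unless something else is named.

What does each single point do to the barrier? The opening single point keeps the name of the functional and exchanges the basis set. With B3LYP-D3(BJ)/def2-SVP as the reference, B3LYP-D3(BJ)/6-31G(d)//B3LYP-D3(BJ)/def2-SVP gives a barrier, counted from the separated molecules, that is 1.1 kcal/mol lower, in electronic energy in the gas phase. The next one exchanges both names. With B3LYP-D3(BJ)/def2-SVP as the reference, M06-2X/def2-TZVP//B3LYP-D3(BJ)/def2-SVP gives a barrier, counted from the separated molecules, that is 3.6 kcal/mol higher, in electronic energy in the gas phase. Another functional then stands on that same basis set. With B3LYP-D3(BJ)/def2-SVP as the reference, PBE0-D3(BJ)/def2-TZVP//B3LYP-D3(BJ)/def2-SVP moves the barrier, counted from the separated molecules, by no more than 0.2 kcal/mol, in electronic energy in the gas phase: the two values count as about the same. The remaining one uses the basis set of the optimisation, under a different functional. With B3LYP-D3(BJ)/def2-SVP as the reference, ωB97X-D/def2-SVP//B3LYP-D3(BJ)/def2-SVP gives a barrier, counted from the separated molecules, that is 2.0 kcal/mol higher, in electronic energy in the gas phase.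

How high, then, is the barrier at each level? With the saddle point and the minima on both sides kept as optimised at B3LYP-D3(BJ)/def2-SVP, the barrier in electronic energy above the separated molecules in the gas phase comes to 18.1 kcal/mol at B3LYP-D3(BJ)/def2-SVP, 17.0 kcal/mol at B3LYP-D3(BJ)/6-31G(d), 17.1 kcal/mol at M06-2X/6-31G(d), 21.7 kcal/mol at M06-2X/def2-TZVP, 18.3 kcal/mol at PBE0-D3(BJ)/def2-TZVP and 20.1 kcal/mol at ωB97X-D/def2-SVP.

What energy separates the product `Br[C@@]12C=C[C@@H](O[C@H]1C1OCCO1)O2` from the reactants `Brc1ccco1` and `O=CC1OCCO1`? The step starts with a reaction energy of -1.0 kcal/mol at B3LYP-D3(BJ)/def2-SVP in the gas phase, in electronic energy, between the separate, relaxed molecules of the two sides. Next comes a reaction energy of -2.7 kcal/mol at B3LYP-D3(BJ)/6-31G(d)//B3LYP-D3(BJ)/def2-SVP in the gas phase, in electronic energy, between the separate, relaxed molecules of the two sides. Then stands a reaction energy of -8.3 kcal/mol at M06-2X/6-31G(d)//B3LYP-D3(BJ)/def2-SVP in the gas phase, in electronic energy, between the separate, relaxed molecules of the two sides. The series continues with a reaction energy of -2.1 kcal/mol at M06-2X/def2-TZVP//B3LYP-D3(BJ)/def2-SVP in the gas phase, in electronic energy, between the separate, relaxed molecules of the two sides. After it comes a reaction energy of -3.6 kcal/mol at PBE0-D3(BJ)/def2-TZVP//B3LYP-D3(BJ)/def2-SVP in the gas phase, in electronic energy, between the separate, relaxed molecules of the two sides. The series closes with a reaction energy of -4.5 kcal/mol at ωB97X-D/def2-SVP//B3LYP-D3(BJ)/def2-SVP in the gas phase, in electronic energy, between the separate, relaxed molecules of the two sides.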